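What the forecaster could see in this case was the drawn structures, the bonds that change and the setting of the calculation; what it could not see was any number, whether an energy, a length or a charge. The drawn step is `O=C1CN(c2cnc[c:9]([Cl:4])n2)CCN1.[O-:6][c:2]1ccccc1>>N1CCN(c2n[c:9]([O:6][c:2]3ccccc3)cnc2)CC1=O.[Cl-:4]`. The change drawn is an attack by an anionic nucleophile at a halogen-bearing aromatic carbon. The substrate holds two six-membered rings, and each contains two nitrogen atoms. A nitrogen of the ring with the carbonyl group is bonded to the aromatic ring. The aromatic ring bears chlorine on C9, which is also bonded to a ring nitrogen. In the phenoxide, O6 carries the negative charge and is bonded to C2. The C9-O6 bond forms and the C9-Cl4 bond breaks. The products are an ether, with O6 bonded to both C9 and C2, and chloride.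

The forecaster reasoned that the two ring nitrogens should activate C9. It thought the amino nitrogen on that ring would donate electrons and reduce this activation. The forecaster expected the phenoxide to be a modest nucleophile since its charge would be delocalised into its own ring. The forecaster pictured a carbon-oxygen bond largely formed and a carbon-chlorine bond noticeably stretched at the transition state. The forecaster assumed that the phenoxide would bind strongly to the substrate ahead of reaction. It reasoned that part of this binding would be given up at the transition state. The forecaster concluded that this loss and the electron donation into the ring should push the barrier up.

The calculation comes next. A neural network potential named OrbMol v2 yielded the coordinates and energies. Gas-phase free energy (1 atm, 298 K, Grimme's treatment of low modes) is meant, measured from the partners' complex, unless said otherwise. The exchange at C9 carries a reaction energy of -23.0 kcal/mol between the minima at either end, with the products still together as one complex. For the attack of O6 on C9, the computation yields a 16.1 kcal/mol barrier. The blind forecast of 20.0 kcal/mol for the barrier came out 3.9 kcal/mol too high. The path started from one initial conformer.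

Next come the bonds themselves and the charges. GFN2-xTB supplied charges and Wiberg bond orders. Between the two partners, the phenoxide has given up charge at the saddle point, and the substrate has taken up charge at the saddle point. The optimised structure shows C9-O6 measuring 1.79 Å at the transition state. The guess of 1.88 Å for C9-O6 was 0.09 Å too long. For comparison, the computation shows a C9-O6 distance of 1.35 Å at the path's end. The two changing bonds at C9 carry a bond order of 0.47 for C9-O6 at the saddle point and a bond order of 0.87 for C9-Cl4. The bond from O6 into the phenoxide ring has a bond order of 1.20 for C2-O6. The chlorine side of the carbon shows a C9-Cl4 distance of 1.75 Å at the reactant end, against C9-Cl4 measuring 1.80 Å in the transition structure. The guess of 2.03 Å for C9-Cl4 came out 0.23 Å too long. The potential was built to copy ωB97M-V with def2-TZVPD. The energy of the saddle point was lowered by three tenths of a kcal/mol, to match DFT on related steps.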